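In `C/[N:8]=[N+:6](\C)[N-:4]C(=O)C(F)(F)F.C1[CH:5]=[CH:2]1>>C[N:8]1[N:6](C)[N:4](C(=O)C(F)(F)F)[C@@H:2]2C[C@H:5]12`, N8 and N6 each carry a methyl group and N4 carries a trifluoroacetyl group, while C5 and C2 each carry one hydrogen and have the same methylene carbon as ring neighbour. The step drawn here, read from left to right, is a 1,3-dipolar cycloaddition of an azimine to an alkene. The azimine `C/[N:8]=[N+:6](\C)[N-:4]C(=O)C(F)(F)F` is an open chain of three nitrogen atoms. N8, at one end, is joined to N6 by a double bond and bears no formal charge. N6, the middle atom, carries the formal positive charge and is joined to N4 by a single bond. N4, at the other end, carries the formal negative charge and is bonded to the carbonyl carbon of its acyl group, whose neighbouring carbon holds three fluorine atoms. The alkene `[CH:2]1=[CH:5]C1` is cyclopropene, a ring of three carbon atoms in which C5 and C2 are joined by the double bond and the methylene carbon is the third ring member. Two bonds form, each from one end of the azimine to one carbon of the alkene: the new bond N8-C5 and the new bond N4-C2. In the same step N8-N6 drops to a single bond, and C5-C2 drops to a single bond. The product `C[N:8]1[C@H:5]2C[C@H:2]2[N:4](C(=O)C(F)(F)F)[N:6]1C` holds a new five-membered ring of N8, N6, N4, C2 and C5, which shares C5-C2 with the three-membered ring. All three nitrogen atoms are neutral as drawn, each with three single bonds, and C5 and C2 each bear one hydrogen and one nitrogen. Geometries from B3LYP-D3(BJ)/def2-SVP; on them electronic energies in the gas phase, barriers from the complex of the two partners. Counted from the separated molecules this step's barrier at B3LYP-D3(BJ)/def2-SVP is negative, -2.7 kcal/mol: the two first bind to a complex 7.3 kcal/mol below them, and the saddle point still lies below where they started; so the barriers here count from that complex. One caution: in a basis of this size each partner borrows the other's basis functions once the two are close, which lowers the complex and the transition state by a few kcal/mol against the separated molecules (basis-set superposition). The barrier of this step: 4.6 kcal/mol at B3LYP-D3(BJ)/def2-SVP; 9.7 kcal/mol at ωB97M-V/def2-TZVP; the move, +5.1 kcal/mol. The 186 steps of its class computed alike show +4.7 kcal/mol in the median for that change, eight of ten between +2.8 kcal/mol and +6.3 kcal/mol: this step lies inside that span. In eight of ten or more of these steps the class's median, added to the barrier at B3LYP-D3(BJ)/def2-SVP, gave the barrier at ωB97M-V/def2-TZVP to within 1.9 kcal/mol: on a next step of the class computed alike allow for that much. For this step too the sum came within the allowance: 9.3 kcal/mol, 0.4 kcal/mol from its barrier at ωB97M-V/def2-TZVP; taken as it is, the barrier at B3LYP-D3(BJ)/def2-SVP misses that at ωB97M-V/def2-TZVP by 5.1 kcal/mol; this step is itself among the 186 steps counted.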